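`F/[CH:2]=[CH:6]/[CH:3]=[CH2:5].C[N:9]=[O:4]>>C[N:9]1[C@H:2](F)[CH:6]=[CH:3][CH2:5][O:4]1`

`[CH2:2]=[CH:6][CH:3]=[CH2:5].C[N:9]=[O:4]>>C[N:9]1[CH2:2][CH:6]=[CH:3][CH2:5][O:4]1`

The pair shown is made of two reactions of a single class: each time, from left to right as drawn, a hetero-Diels-Alder reaction of a diene with a heterodienophile.

The fluoro member and the hydrogen member share one partner on the left-hand side, nitrosomethane, in which N9 carries a methyl group and is double-bonded to O4; beside it stands a diene with the carbon chain C2, C6, C3, C5. The right-hand side of each reaction is a single molecule, a six-membered ring of N9, C2, C6, C3, C5 and O4. Two bonds form, C2-N9 and C5-O4. N9-O4 drops to a single bond, as do C2-C6 and C3-C5. C6-C3 rises to a double bond. The one group changed stands on C2: a fluorine atom in the fluoro member, a hydrogen atom in the hydrogen member. On the left-hand side C2 is an end carbon of the diene, and on the right-hand side it is the ring carbon bonded to N9; on both sides the group sits on an atom whose bonds change.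

One definition serves both members: right-hand side less left-hand side, taken between the separate, relaxed molecules of the two sides; what is compared throughout is the electronic reaction energy in the gas phase; lower means further towards the negative; at 1.0 kcal/mol or less apart, two reaction energies are too close to call; the same structures, those optimised at B3LYP-D3(BJ)/def2-SVP, are used at both levels. Taken at B3LYP-D3(BJ)/def2-SVP, the reaction energy is -40.5 kcal/mol in the fluoro member's case and -36.1 kcal/mol in the hydrogen member's: the fluoro member is lower in reaction energy by 4.4 kcal/mol. At ωB97M-V/def2-TZVP, -40.5 kcal/mol is computed as the reaction energy of the fluoro member, -35.2 kcal/mol as that of the hydrogen member; the difference comes to 5.3 kcal/mol, and the lower value belongs to the fluoro member. Run the hydrogen member's reaction forwards and the fluoro member's backwards, on paper: the energy of that exchange is the hydrogen member's reaction energy less the fluoro member's. From B3LYP-D3(BJ)/def2-SVP to ωB97M-V/def2-TZVP, 0.0 kcal/mol is the shift of the fluoro member's reaction energy and +0.9 kcal/mol that of the hydrogen member's; the difference between the two changes by 0.9 kcal/mol, from +4.4 kcal/mol to +5.3 kcal/mol. From 1,358 reactions of this class 1,499 pairs were formed and counted: the median shift of a reaction energy is 1.3 kcal/mol in size, the median change of a difference 0.5 kcal/mol; eight in ten differences change by 1.3 kcal/mol or less; a lower member is named at B3LYP-D3(BJ)/def2-SVP in 1,075 pairs; at ωB97M-V/def2-TZVP that member stays lower in 960, gives way in 2, and the call is too close in 113; the pairs counted for the class include this pair. On a further pair from this class, the difference at B3LYP-D3(BJ)/def2-SVP is kept as the estimate at ωB97M-V/def2-TZVP, with 1.3 kcal/mol either way covering eight cases out of ten; the lower member stays the lower in 960 of 1,075 pairs that can be ranked; for a single reaction energy the median shift is 1.3 kcal/mol: at least twice a difference's 0.5 kcal/mol; the 1.3 kcal/mol reflects how the differences scatter, not how accurate either level is. This pair's own difference changes by 0.9 kcal/mol between the two settings, within the rule's 1.3 kcal/mol; the ranking is the same both times: the fluoro member lies lower at B3LYP-D3(BJ)/def2-SVP and at ωB97M-V/def2-TZVP.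

How often such an estimate holds was counted on some computed cases of the class; for further cases it may hold less often.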